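Seeing `FC(F)(F)[C:6]([O:4][C@@H:5](c1ccc(Cl)cc1)[CH:3]=[CH2:7])=[NH:9]>>FC(F)(F)[C:6](=[O:4])[NH:9][CH2:7]/[CH:3]=[CH:5]\c1ccc(Cl)cc1`, the forecaster thought of the aryl ring on C5 before anything else. It reasoned that this ring should stabilize positive or radical character at C5 as the carbon-oxygen bond loosens.

The step drawn here, read from left to right, is a [3,3]-sigmatropic rearrangement of an allylic imidate to an amide (the Overman type).

In the drawn reactant, C5 carries the chlorine-bearing aryl ring, O4 and C3. O4 links C5 to C6, and C6 bears the trifluoromethyl group and a double bond to N9. C3 is joined by a double bond to C7, the methylene end of the chain. O4-C5 breaks and N9-C7 forms. C6-O4 rises to a double bond and N9-C6 drops to a single bond. In the same step C5-C3 rises to a double bond and C3-C7 drops to a single bond. The product has a carbonyl group at C6, N9 bound to both C6 and C7, and an alkene between C3 and C5, with C7 and the aryl ring drawn cis across it.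

The forecaster expected O4-C5 to be clearly stretched at the transition state, while N9-C7 should still be relatively long. It thought the trifluoromethyl group on C6 would make N9 less basic and less nucleophilic, and that this would slightly delay bond formation at C7. The forecaster argued that the gain from turning an imidate into an amide carbonyl should keep the transition state from lying toward the product. The forecaster concluded that the transition state should sit near the middle of the path. For the energy, the forecaster expected the aryl group to bring the barrier down relative to an unsubstituted allyl system. It reasoned that the chair path to the cis alkene should put that group in a pseudoaxial position at some cost. The forecaster concluded that these two effects should balance in one figure for the electronic barrier.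

The calculation locates a saddle point with a single imaginary frequency of 321i cm-1. There the atoms O4, C5, C3, C7, N9 and C6 form a ring of six atoms, lying roughly as in the chair form of cyclohexane. The bond that breaks starts out with O4-C5 at 1.45 Å at the reactant end of the path. In the optimised saddle point the same bond has O4-C5 at 2.05 Å at the transition state. The forecast of 2.02 Å for O4-C5 proved 0.03 Å too short, which counts as a hit. The forming bond stands with N9-C7 at 2.32 Å. The forecast of 2.28 Å for N9-C7 proved 0.04 Å too short, which counts as a hit. The new bond then settles with N9-C7 at 1.45 Å at the product end of the path.

Lengths give way to bonding at this point, and by bond order is meant the Wiberg bond order in the IAO basis, by charge the IAO charge, at B3LYP-D3(BJ)/def2-SVP. The saddle point shows N9-C7 with a bond order of 0.24 at the transition state and O4-C5 with a bond order of 0.32. Around C6 stand C6-O4 with a bond order of 1.39 and N9-C6 with a bond order of 1.57. Along the three carbons C5, C3 and C7 stand C5-C3 with a bond order of 1.34 and C3-C7 with a bond order of 1.59. How far has each bond come? N9-C7 has covered 24% of the way to its product bond order, and O4-C5 has covered 64% of the way to its product bond order. The two forming and breaking bonds have made 44% of their change in bond order on average, with a synchronicity of 0.54 at the transition state. The blind forecast that the transition state would be central holds: this is a central transition state. Along the path the bonds change in one stage. N9-C7 makes up 52% of the stretching of the two forming and breaking bonds in the imaginary mode, and O4-C5 makes up 48% of the stretching of the two forming and breaking bonds in the imaginary mode. The oxygen atom carries a charge of -0.32 e on O4 at the reactant end of the path and a charge of -0.46 e on O4 at the transition state. The methylene carbon carries a charge of -0.28 e on C7 at the reactant end of the path and a charge of -0.16 e on C7 at the transition state.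

The energies remain, and unless something else is named, barriers are counted from the reactant at its lowest located minimum and given in electronic energy, in the gas phase, at ωB97M-V/def2-TZVP//B3LYP-D3(BJ)/def2-SVP. Over the whole step the calculation arrives at a reaction energy of -17.4 kcal/mol between the reactant and the product, each at its lowest located minimum, in electronic energy at ωB97M-V/def2-TZVP//B3LYP-D3(BJ)/def2-SVP in the gas phase. Two continuum media enter next. Going from the gas phase to the SMD (solvation model based on density) continuum model of toluene at B3LYP-D3(BJ)/def2-SVP, in electronic energy, lowers the barrier, counted from the reactant at its lowest located minimum, by 1.7 kcal/mol. Going from the gas phase to the SMD (solvation model based on density) continuum model of acetonitrile at B3LYP-D3(BJ)/def2-SVP, in electronic energy, lowers the barrier, counted from the reactant at its lowest located minimum, by 2.9 kcal/mol. The height of the saddle point itself comes last. On the geometries optimised at B3LYP-D3(BJ)/def2-SVP, the saddle point's and those of the minima on both sides, the barrier in electronic energy above the reactant at its lowest located minimum in the gas phase comes to 29.1 kcal/mol at B3LYP-D3(BJ)/def2-SVP, 37.5 kcal/mol at M06-2X/6-31G(d), 32.8 kcal/mol at PBE0-D3(BJ)/def2-TZVP, 37.1 kcal/mol at ωB97X-D/def2-SVP and 35.9 kcal/mol at ωB97M-V/def2-TZVP. The blind forecast of 28.0 kcal/mol for the barrier in electronic energy above the reactant at its lowest located minimum at ωB97M-V/def2-TZVP//B3LYP-D3(BJ)/def2-SVP in the gas phase proved 7.9 kcal/mol too low.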